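The diene `C/[CH:3]=[CH:5]/[CH:9]=[CH2:4]` bears a methyl group on C3, one of its two ends, while C4 is a methylene end. The imine `C/[N:6]=[CH:7]/C1OCCO1` bears a methyl group on N6 and a 1,3-dioxolan-2-yl group on C7; the imine `CC/[CH:7]=[N:6]/C` differs from it only in having an ethyl group on C7. The reaction as drawn is `C/[CH:3]=[CH:5]/[CH:9]=[CH2:4].C/[N:6]=[CH:7]/C1OCCO1>>C[C@@H:3]1[CH:5]=[CH:9][CH2:4][C@H:7](C2OCCO2)[N:6]1C`. C4-C7 and C3-N6 form, and a ring of six atoms closes. The group that is varied stands on C7, an atom that gains a bond.

The forecaster reasoned that the two carbon-oxygen bonds of the 1,3-dioxolan-2-yl group would pull electron density from C7. It reasoned that this would make the imine a better acceptor toward the diene. An ethyl group should instead be a weak donor and should leave the imine a sluggish partner. The forecaster concluded that the 1,3-dioxolan-2-yl member would have the lower barrier and guessed a definite size for the gap.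

The setting, unless another is named: electronic energy, ωB97M-V/def2-TZVP//B3LYP-D3(BJ)/def2-SVP, the gas phase, with a barrier measured from the separated molecules. The blind forecast that the 1,3-dioxolan-2-yl member would have the lower barrier holds: the barrier in electronic energy above the separated molecules at ωB97M-V/def2-TZVP//B3LYP-D3(BJ)/def2-SVP in the gas phase for the 1,3-dioxolan-2-yl member, 24.0 kcal/mol, is lower than that for the ethyl member, 26.1 kcal/mol. As for the size of the gap, the blind forecast of 2.5 kcal/mol for the gap by which the 1,3-dioxolan-2-yl member would lie below the other, both barriers taken in electronic energy above the separated molecules at ωB97M-V/def2-TZVP//B3LYP-D3(BJ)/def2-SVP in the gas phase, came out 0.4 kcal/mol too large, which counts as a hit. In the calculation, the barrier in electronic energy above the separated molecules at ωB97M-V/def2-TZVP//B3LYP-D3(BJ)/def2-SVP in the gas phase of the ethyl member lies 2.1 kcal/mol above that of the 1,3-dioxolan-2-yl member.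

The varied group stands on C7, and the look at each transition state opens there. How long is C4-C7 in each member? C4-C7 at the transition state of the 1,3-dioxolan-2-yl member, 2.09 Å, is shorter than that bond at the transition state of the ethyl member, 2.17 Å. C3-N6 is the other forming bond, and its nitrogen is bonded to C7. C3-N6 at the transition state of the 1,3-dioxolan-2-yl member, 2.18 Å, is longer than that bond at the transition state of the ethyl member, 2.09 Å. Bond orders are Wiberg bond orders in the IAO basis, at B3LYP-D3(BJ)/def2-SVP. How much of the change in bond order have the two forming bonds made? The mean share of their change in bond order that the two forming bonds have made at the transition state of the 1,3-dioxolan-2-yl member, 40%, and that at the transition state of the ethyl member, 40%, are about the same. How evenly do they share it? The synchronicity at the transition state of the 1,3-dioxolan-2-yl member, 0.89, is smaller than that at the transition state of the ethyl member, 0.99. For the ethyl member taken alone, at the transition state of the ethyl member, C3-N6 and C4-C7 are about equally far along. Placed along the path, the transition state of the 1,3-dioxolan-2-yl member is early, and the transition state of the ethyl member is central.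

The step ends in the ring products `C[C@@H:3]1[CH:5]=[CH:9][CH2:4][C@H:7](C2OCCO2)[N:6]1C` and `CC[C@@H:7]1[CH2:4][CH:9]=[CH:5][C@H:3](C)[N:6]1C`. The reaction energy in electronic energy between the separate, relaxed molecules of the two sides at ωB97M-V/def2-TZVP//B3LYP-D3(BJ)/def2-SVP in the gas phase for the 1,3-dioxolan-2-yl member, -33.5 kcal/mol, is lower than that for the ethyl member, -30.1 kcal/mol. The geometry level offers a second comparison, where the barrier in electronic energy above the separated molecules at B3LYP-D3(BJ)/def2-SVP in the gas phase for the ethyl member, 20.5 kcal/mol, is higher than that for the 1,3-dioxolan-2-yl member, 16.7 kcal/mol. Does the C4-C7 distance at the transition state go along with the barrier in this pair? In this pair the lower barrier in electronic energy above the separated molecules at ωB97M-V/def2-TZVP//B3LYP-D3(BJ)/def2-SVP in the gas phase goes with the shorter C4-C7 distance at the transition state.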